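The forecaster had the drawn structures, the bonds that change, the level and the medium in front of it, and nothing from the calculation: no energy, no length, no bond order. The reaction on the page is `C/[CH:6]=[CH:8]/C.Fc1c(F)c(F)c([C:2](=[O:10])[O:3][OH:4])c(F)c1F>>C[C@@H:6]1[C@@H:8](C)[O:4]1.Fc1c(F)c(F)c([C:2]([OH:10])=[O:3])c(F)c1F`. As drawn, from left to right, this step is an epoxidation of an alkene by a peracid (the Prilezhaev reaction). Partner A is `C/[CH:6]=[CH:8]/C`, which bears C6 and C8, and partner B is `[O:10]=[C:2]([O:3][OH:4])c1c(F)c(F)c(F)c(F)c1F`, which bears H4, C2, O3, O4 and O10.

Reading the drawing as a bench chemist would, C6 and C8 are the two alkene carbons, each carrying one methyl group. O4 is the outer oxygen of the peroxide chain, joined to O3 and carrying H4. C2 is the carbonyl carbon with O10 on it, and it is bonded to a benzene ring carrying five fluorine atoms. Three bonds form and two break: C6-O4, C8-O4 and H4-O10 form, while O4-H4 and O4-O3 break. The product side shows a three-membered ring of two carbons and one oxygen. In the same step C6-C8 drops from a double to a single bond, and the carbonyl changes place: O3-C2 rises to a double bond and C2-O10 drops to a single bond.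

The forecaster reasoned that the two methyl groups would make the alkene a better donor toward the electrophilic oxygen. It argued that the five fluorine atoms should make the peroxide oxygen still more electrophilic. The forecaster concluded that both effects should lower the barrier. It judged that a strongly exothermic step with such a barrier should have an early transition state. It expected C8-O4 to stay long at that point, far from its length in the product. It assumed that the hydrogen transfer would trail the oxygen transfer, so that O4-H4 should stretch only slightly from a normal hydroxyl bond.

Now the calculation. What follows is electronic energy at ωB97M-V/def2-TZVP on geometries from B3LYP-D3(BJ)/def2-SVP in the gas phase, with each barrier counted from the separated molecules, wherever nothing else is named. The orbitals of the two partners come next. The gap from the HOMO of partner A to the LUMO of partner B at B3LYP-D3(BJ)/def2-SVP, 4.2 eV, is smaller than the gap from the HOMO of partner B to the LUMO of partner A at B3LYP-D3(BJ)/def2-SVP, 8.4 eV. Then there is the bill for bringing the two molecules into the shape they have at the top of the climb. The 1.1 kcal/mol of electronic energy to distort partner A, the 23.3 kcal/mol of electronic energy to distort partner B and the electronic interaction energy of -17.5 kcal/mol between them add up to the barrier of 6.9 kcal/mol in electronic energy above the separated molecules at B3LYP-D3(BJ)/def2-SVP in the gas phase. The obvious next check is the climb itself on the same geometries. Level after level on the same structures (the saddle point and the minima on both sides, from B3LYP-D3(BJ)/def2-SVP), the barrier in electronic energy above the separated molecules in the gas phase reads 6.9 kcal/mol at B3LYP-D3(BJ)/def2-SVP, 19.2 kcal/mol at M06-2X/6-31G(d), 21.0 kcal/mol at M06-2X/def2-TZVP, 10.6 kcal/mol at PBE0-D3(BJ)/def2-SVP and 17.0 kcal/mol at ωB97M-V/def2-TZVP. The blind forecast of 12.0 kcal/mol for the barrier in electronic energy above the separated molecules at ωB97M-V/def2-TZVP//B3LYP-D3(BJ)/def2-SVP in the gas phase came out 5.0 kcal/mol too low. Over the whole step the calculation has a -53.7 kcal/mol reaction energy in electronic energy between the separate, relaxed molecules of the two sides at ωB97M-V/def2-TZVP//B3LYP-D3(BJ)/def2-SVP in the gas phase.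

Now the saddle point itself, starting with the carbon-oxygen contacts. The optimised structure has C8-O4 measuring 2.15 Å at the transition state. The forecast of 2.02 Å for C8-O4 came out 0.13 Å too short, which counts as a hit. C6-O4 at the transition state, 2.13 Å, and C8-O4, 2.15 Å, are about the same. The finished ring has C6-O4 measuring 1.44 Å at the product end of the path and C8-O4 measuring 1.45 Å.

The hydrogen is the next thing to look at. The peracid starts with O4-H4 measuring 0.99 Å at the reactant end of the path, and next comes O4-H4 measuring 1.00 Å at the transition state. The forecast of 1.02 Å for O4-H4 came out 0.02 Å too long, which counts as a hit. On the far side of that hydrogen, H4-O10 at the transition state, 1.70 Å, is longer than O4-H4, 1.00 Å. The peroxide link shows O4-O3 measuring 1.42 Å at the reactant end of the path, and then O4-O3 measuring 1.80 Å at the transition state.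

How far has each bond come? For that question, bond orders are Wiberg bond orders in the IAO basis and charges are IAO charges, at B3LYP-D3(BJ)/def2-SVP. C6-O4 has made 28% of its change in bond order at the transition state, and C8-O4 has made 28% of its change in bond order. O4-O3 has made 44% of its change in bond order. H4-O10 has made 12% of its change in bond order, and O4-H4 has made 5% of its change in bond order. Along the path H4-O10 and O4-H4 change together. Between the two molecules, partner A has given up 0.34 e of charge at the transition state, and partner B has taken up 0.34 e of charge at the transition state. The path has a single stage, with a synchronicity of 0.68 at the transition state.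

That leaves the position of the saddle point along the path. The several forming and breaking bonds have made 23% of their change in bond order on average at the transition state. The blind forecast that the transition state would be early holds: the saddle point is early.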